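Two bonds to hydrogen have to be broken and two have to be made, and their atom labels stand in the reaction as drawn: `O=C(C(F)(F)F)[C:5]1=C[CH:3]=[CH:4][CH2:9][CH2:1]1.O=C1OC(=O)[CH:11]=[CH:8]1>>O=C(C(F)(F)F)[c:5]1c[cH:3][cH:4][cH:9][cH:1]1.O=C1OC(=O)[CH2:11][CH2:8]1`. As drawn, from left to right, this step is a transfer of two hydrogens from a dihydroarene to an alkene, drawn as one step. H9-C9 and C1-H1 break; H9-C8 and H1-C11 form. The dihydroarene `O=C([C:5]1=C[CH:3]=[CH:4][CH2:9][CH2:1]1)C(F)(F)F` is a six-membered carbocycle made up of C1, C5, C3, C4, C9 and one unlabelled methine carbon between C5 and C3. C1 and C9 are the two neighbouring saturated ring carbons, and each bears two hydrogens, among them H1 on C1 and H9 on C9. C9 carries no substituent and is bonded to C4, one end of the C3-C4 double bond. C1 is bonded to C5, which bears the trifluoroacetyl group: a carbonyl carbon with a trifluoromethyl group on it. C5 also has a double bond to the unlabelled methine carbon, and that carbon is singly bonded to C3. The alkene `O=C1[CH:8]=[CH:11]C(=O)O1` is maleic anhydride, a five-membered ring of four carbons and one oxygen. C8 and C11 share its double bond; each bears one hydrogen and one carbonyl carbon, and the two carbonyl carbons are linked through the ring oxygen. No bond of the trifluoroacetyl group or of the anhydride linkage changes. H9 passes to C8 and H1 to C11. C8-C11 drops to a single bond in succinic anhydride, `O=C1[CH2:8][CH2:11]C(=O)O1`, where C8 and C11 each bear two hydrogens. The six-membered ring of `O=C([c:5]1c[cH:3][cH:4][cH:9][cH:1]1)C(F)(F)F` is a benzene ring: C9-C1, C9-C4 and C1-C5 gain double-bond character, and C1 and C9 each bear one hydrogen. On geometries from B3LYP-D3(BJ)/def2-SVP throughout: electronic energies in the gas phase, with barriers from the separated molecules. 27.5 kcal/mol at B3LYP/def2-SVP, 20.3 kcal/mol at B3LYP-D3(BJ)/def2-SVP: this step's barrier moves by -7.2 kcal/mol between the two. That move has a median of -8.2 kcal/mol in its class (33 steps computed alike) and runs from -10.6 kcal/mol to -5.1 kcal/mol in eight of ten: this step lies inside that span. Add the class's median to a barrier at B3LYP/def2-SVP: in eight of ten or more of these steps the sum lay within 3.1 kcal/mol of the barrier at B3LYP-D3(BJ)/def2-SVP; on a next step of the class allow for as much. For this step the sum is 19.3 kcal/mol and the barrier at B3LYP-D3(BJ)/def2-SVP 20.3 kcal/mol: 1.0 kcal/mol apart, within the allowance; taken as it is, the barrier at B3LYP/def2-SVP misses that at B3LYP-D3(BJ)/def2-SVP by 7.2 kcal/mol; this step is itself among the 33 steps counted. On the same geometries the more reliable ωB97M-V/def2-TZVP gives this step a barrier of 31.5 kcal/mol.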